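Both paths start from the same two molecules, and the case is best opened by reading what sits on the atoms that can react. The first molecule is nitrous oxide, `[N-:6]=[N+:8]=[O:7]`: a chain of three atoms with N6 at one end, N8 in the middle and O7 at the other end. As drawn, N6 bears the formal negative charge and N8 the formal positive charge. Neither end of this chain carries a substituent, so the two ends differ in the atoms themselves, nitrogen at one and oxygen at the other. The second molecule is `Clc1ccc([C:9]#[CH:2])cc1`, a terminal alkyne whose two carbons are unlike. C9 carries the para-chlorophenyl ring, and C2 carries a hydrogen.

Each end of the chain can bond to either alkyne carbon, and this gives a fork with two orientations. One orientation, named substituted carbon at oxygen, is drawn as `[N-:6]=[N+:8]=[O:7].Clc1ccc([C:9]#[CH:2])cc1>>Clc1ccc(-[c:9]2[o:7][n:8][n:6][cH:2]2)cc1`. Here O7-C9 and N6-C2 form. The other orientation, named substituted carbon at nitrogen, is drawn as `[N-:6]=[N+:8]=[O:7].Clc1ccc([C:9]#[CH:2])cc1>>Clc1ccc(-[c:9]2[n:6][n:8][o:7][cH:2]2)cc1`. Here O7-C2 and N6-C9 form. Each product holds a five-membered ring, and the two products, `Clc1ccc(-c2cnno2)cc1` and `Clc1ccc(-c2conn2)cc1`, differ in the ring atom next to the aryl-bearing carbon.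

The forecaster reasoned that N6 would be the electrophilic end of the chain and O7 the less reactive one. It reasoned that the aryl ring would push occupied pi density toward C2. The forecaster thought that any positive character would be best placed at C9 beside the chlorophenyl ring. The forecaster judged that N6 should meet C2 and that O7 should reach C9. The forecaster argued that N6 attaching to C9 would run against the polarisation of the alkyne. The forecaster expected that the substituted carbon at oxygen path would have the lower barrier.

Unless something else is named, barriers are counted from the separated molecules and given in electronic energy, in the gas phase, at ωB97M-V/def2-TZVP//B3LYP-D3(BJ)/def2-SVP. The blind forecast that the substituted carbon at oxygen path would have the lower barrier does not hold: the barrier in electronic energy above the separated molecules at ωB97M-V/def2-TZVP//B3LYP-D3(BJ)/def2-SVP in the gas phase on the substituted carbon at nitrogen path, 30.0 kcal/mol, and that on the substituted carbon at oxygen path, 29.0 kcal/mol, are about the same.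

The structures of the two saddle points come next, each with a ring of five reacting atoms. For the progress of the forming bonds, by bond order is meant the Wiberg bond order in the IAO basis, at B3LYP-D3(BJ)/def2-SVP. In the orientation that joins oxygen to the aryl-bearing carbon, the optimised structure has O7-C9 at 2.22 Å and N6-C2 at 1.99 Å at the transition state of the substituted carbon at oxygen path, and the two forming bonds have made 26% of their change in bond order on average. In the orientation that joins nitrogen to that carbon, the optimised structure has O7-C2 at 2.10 Å and N6-C9 at 2.09 Å at the transition state of the substituted carbon at nitrogen path, and the two forming bonds have made 27% of their change in bond order on average. N6-C9 and O7-C2 are about equally far along at the transition state of the substituted carbon at nitrogen path.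

Setting the two structures side by side, the mean share of their change in bond order that the two forming bonds have made at the transition state of the substituted carbon at nitrogen path, 27%, and that at the transition state of the substituted carbon at oxygen path, 26%, are about the same. The balance between the forming bonds is a separate question, and here the synchronicity at the transition state of the substituted carbon at nitrogen path, 0.92, is larger than that at the transition state of the substituted carbon at oxygen path, 0.79. As for the position along the reaction path, the transition state is early in both paths.

The energies can now be set beside these structures. Stated as a gap, the barrier in electronic energy above the separated molecules at ωB97M-V/def2-TZVP//B3LYP-D3(BJ)/def2-SVP in the gas phase of the substituted carbon at oxygen path and that of the substituted carbon at nitrogen path lie 0.9 kcal/mol apart, which counts as about the same. The substituted carbon at oxygen path and the substituted carbon at nitrogen path lie too close to name a winner. On the product side, the reaction energy in electronic energy between the separate, relaxed molecules of the two sides at ωB97M-V/def2-TZVP//B3LYP-D3(BJ)/def2-SVP in the gas phase on the substituted carbon at oxygen path, -46.0 kcal/mol, is lower than that on the substituted carbon at nitrogen path, -44.8 kcal/mol. One further pair of barriers completes the comparison: the barrier in electronic energy above the separated molecules at B3LYP-D3(BJ)/def2-SVP in the gas phase on the substituted carbon at nitrogen path, 24.5 kcal/mol, is higher than that on the substituted carbon at oxygen path, 23.2 kcal/mol.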